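I start with the azide, `C[N:1]=[N+:5]=[N-:2]`. N1 carries a methyl group. N1 is double-bonded to N5 as drawn, and N5 is double-bonded to N2. N5 is the central nitrogen and holds the formal plus charge. N2 is the terminal nitrogen, with the formal minus charge and no other group on it. Now the alkyne, `CC(=O)N(C)C[C:9]#[CH:3]`. C9 and C3 share the triple bond. C3 is the terminal alkyne carbon and bears the hydrogen. C9 is the inner alkyne carbon, and a methylene group stands on it. That methylene group leads to an amide nitrogen, which carries a methyl group and an acetyl group. So C9 has a carbon group on it and C3 has only hydrogen.

Drawn whole, the step is `C[N:1]=[N+:5]=[N-:2].CC(=O)N(C)C[C:9]#[CH:3]>>CC(=O)N(C)C[c:9]1[n:1](C)[n:5][n:2][cH:3]1`. The step drawn here, read from left to right, is a 1,3-dipolar cycloaddition of an azide to an alkyne.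

I read the new connections from the drawing. Two bonds form: N1-C9 and N2-C3. N1 keeps its methyl group and C9 keeps its methylene group. C3 keeps its hydrogen. N5 forms no new bond and stays between N1 and N2. The product holds a ring of five atoms. The amide group is drawn alike on both sides.

Two things stay open for me: the place of the transition state on the path and its height. I fix my terms now. Here the level is B3LYP-D3(BJ)/def2-SVP in the gas phase, energies are told in electronic energy and a barrier is measured from the complex of the two partners, save where something else is named. By bond order is meant the Wiberg bond order in the IAO basis, by charge the IAO charge.

The atoms to look at are N1 and C9, then N2 and C3. In the calculation, the point at 24% of the stretch of the path in which the bonds change has an electronic energy at B3LYP-D3(BJ)/def2-SVP in the gas phase of 19.4 kcal/mol above the complex of the two partners, with 2.27 Å for N1-C9 (bond order 0.21), 2.23 Å for N2-C3 (0.24).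

Where does the transition state lie? The transition state is reached at 30% of the stretch of the path in which the bonds change.

How high is the barrier? The calculation gives a 19.9 kcal/mol barrier at B3LYP-D3(BJ)/def2-SVP in the gas phase, in electronic energy, above the complex of the two partners. Beside it stands a 24.1 kcal/mol barrier at ωB97M-V/def2-TZVP//B3LYP-D3(BJ)/def2-SVP in the gas phase, in electronic energy, above the complex of the two partners.

How far have the two forming bonds come at the transition state? The two forming bonds have made 22% of their change in bond order at the transition state, on average: by that measure (under 40% early, over 60% late) it is early; where it lies on the way, in per cent of the stretch, is another measure. The path has a single stage.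

I go on along the stretch and look at N1 and C9, then N2 and C3, once more. The point at 98% of the stretch of the path in which the bonds change has an electronic energy at B3LYP-D3(BJ)/def2-SVP in the gas phase of 57.1 kcal/mol below the complex of the two partners, with 1.48 Å for N1-C9 (bond order 1.15), 1.40 Å for N2-C3 (1.28).

At 98% of that stretch the path is not yet at its end: the energy there lies 12.3 kcal/mol above the minimum at the product end of the path. The step has a reaction energy of -69.4 kcal/mol at B3LYP-D3(BJ)/def2-SVP in the gas phase, in electronic energy, between the minima at the two ends of the path.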